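`FC(F)(F)c1cccc([N:8]=[N+:3]=[N-:4])c1.CO/[CH:5]=[CH:6]/C`

Two new bonds have to be made here, N8-C6 and N4-C5, in `FC(F)(F)c1cccc([N:8]=[N+:3]=[N-:4])c1.CO/[CH:5]=[CH:6]/C>>CO[C@@H:5]1[N:4]=[N:3][N:8](c2cccc(C(F)(F)F)c2)[C@H:6]1C`. No bond breaks as drawn; C6-C5 drops to a single bond, and N8-N3 drops to a single bond.

As drawn, from left to right, this step is a 1,3-dipolar cycloaddition of an azide to an alkene.

Partner A is `[N-:4]=[N+:3]=[N:8]c1cccc(C(F)(F)F)c1`, which bears N3, N4 and N8, and partner B is `C/[CH:6]=[CH:5]/OC`, which bears C5 and C6.

What sits on the reacting atoms? The three nitrogens form a chain: N3 stands in the middle, N4 is the free end, and N8 carries the benzene ring with its trifluoromethyl group. On the other molecule, C5 bears the methoxy group, C6 bears the methyl group, and the two carbons share the double bond. N8 ends up joined to C6 and N4 to C5, so the product holds a ring of five atoms.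

Do the two new bonds reach the saddle point equally formed, or does one run ahead? The optimised structure has lengths of 2.17 Å for N8-C6 and 2.17 Å for N4-C5 at the transition state, and the ends of these bonds in the product are N8-C6 at 1.47 Å at the product end of the path and N4-C5 at 1.49 Å.

Bond orders give a second measure of this, and the charges are IAO charges and the bond orders are of Wiberg's kind, in the IAO basis, at B3LYP-D3(BJ)/def2-SVP. The bond order of N8-C6 at the transition state, 0.31, and that of N4-C5, 0.34, are about the same.

What about the bonds already present in the two molecules? At this point the calculation has N8-N3 with a bond order of 1.37 at the transition state, C6-C5 with a bond order of 1.46 and N4-N3 with a bond order of 2.06.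

Where between reactant and product does the transition state lie? On average the two forming bonds stand at 34% of their change in bond order, and the saddle point is early. Along the path the bonds change in one stage, with a synchronicity of 0.95 at the transition state.

Which partner gives electrons as the two molecules meet? Partner B has given up 0.18 e of charge at the transition state, and partner A has taken up 0.18 e of charge at the transition state. And how do the frontier orbitals of the two partners line up? The gap from the HOMO of partner A to the LUMO of partner B at B3LYP-D3(BJ)/def2-SVP, 7.7 eV, is larger than the gap from the HOMO of partner B to the LUMO of partner A at B3LYP-D3(BJ)/def2-SVP, 4.2 eV.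

How high is the barrier? Here, what follows is electronic energy at M06-2X/def2-TZVP on geometries from B3LYP-D3(BJ)/def2-SVP in the gas phase, with each barrier counted from the complex of the two partners, wherever nothing else is named. The calculation puts on this step a barrier of 28.7 kcal/mol at M06-2X/def2-TZVP//B3LYP-D3(BJ)/def2-SVP in the gas phase, in electronic energy, above the complex of the two partners.

What does it cost to bend each partner into shape, and what comes back from their contact? The electronic distortion energy of partner B at B3LYP-D3(BJ)/def2-SVP in the gas phase, 10.2 kcal/mol, is smaller than that of partner A, 24.2 kcal/mol. The 24.2 kcal/mol of electronic energy to distort partner A, the 10.2 kcal/mol of electronic energy to distort partner B and the electronic interaction energy of -19.2 kcal/mol between them add up to the barrier of 15.2 kcal/mol in electronic energy above the separated molecules at B3LYP-D3(BJ)/def2-SVP in the gas phase.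

Where does the step end? For the closed ring, the calculation has a -24.2 kcal/mol reaction energy at M06-2X/def2-TZVP//B3LYP-D3(BJ)/def2-SVP in the gas phase, in electronic energy, between the minima at the two ends of the path.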